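`C[N+:9](C)([CH2:1][CH3:6])[CH-:7][c:2]1ccc(Cl)cc1`

The nitrogen N9 carries a formal positive charge and four groups: two methyl groups, an ethyl group bound through C1, and the neighbouring carbon C7, which carries a formal negative charge, one hydrogen and a benzene ring joined at C2, with chlorine para to C2. The reaction as drawn is `C[N+:9](C)([CH2:1][CH3:6])[CH-:7][c:2]1ccc(Cl)cc1>>[CH2:6]=[CH2:1].C[N:9](C)[CH2:7][c:2]1ccc(Cl)cc1`. As drawn, from left to right, this step is an alpha',beta elimination of a free ammonium ylide over five centres, the ylide carbon taking the beta hydrogen, giving an alkene and a tertiary amine. In the ethyl group, C1 is the methylene carbon on N9, and C6 is the methyl end, which bears H6 and two further hydrogens. C7 and C1 both stand on N9, and C6 stands next to C1. H6 passes from C6 to C7: the H6-C7 bond forms and the H6-C6 bond breaks. The C1-N9 bond breaks as well, and C6-C1 rises to a double bond. The two-carbon fragment leaves as ethene, `[CH2:6]=[CH2:1]`. In the other product, `C[N:9](C)[CH2:7][c:2]1ccc(Cl)cc1`, C7 is a methylene carbon between N9 and C2, with H6 as its second hydrogen, and N9 and C7 are both neutral. Every barrier is taken from the reactant at its lowest located minimum; a solvent model enters by single points alone, on the geometries optimised in the gas phase; barriers are told in electronic energy, at B3LYP-D3(BJ)/def2-SVP. This step has a barrier of 8.8 kcal/mol in the gas phase and one of 13.0 kcal/mol in a conductor-like polarizable continuum model of toluene: the change of medium shifts the barrier by +4.2 kcal/mol. Across the 35 steps counted in this class, a median shift of +3.4 kcal/mol is found, and a span of +2.4 kcal/mol to +4.3 kcal/mol for eight of ten; this step is one of the counted; it lies within that span. If a further step of this class is in question, the class's rule gives that step's barrier in the conductor-like model of toluene as the one in the gas phase plus 3.4 kcal/mol, plus or minus 1.0 kcal/mol (so far does the span reach from its median); the margin takes up the spread of the shift: how near a continuum model comes to a real solvent is another matter. On the present step 8.8 kcal/mol plus 3.4 kcal/mol comes out at 12.2 kcal/mol; the barrier computed in the conductor-like model of toluene is 13.0 kcal/mol; the gap, 0.8 kcal/mol, lies inside the margin; the barrier in the gas phase, left as it is, lies 4.2 kcal/mol from the value computed in the conductor-like model of toluene. With the geometries unchanged, a better level, ωB97M-V/def2-TZVP, gives this step a gas-phase barrier of 18.7 kcal/mol.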